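The reaction as drawn is `C(CCCC1=C([C@]2([C@@H](C1)CN(C2)C)[C:9](c1ccccc1)=[CH2:7])c1ccccc1)CC.C[C:4](C)C>>c1ccc(C2=C(CCCCCC)C[C@@H]3[C@@]2([C:9](c2ccccc2)[CH2:7][C:4](C)(C)C)CN(C3)C)cc1`. C9 carries a phenyl ring, the methylene carbon C7 and a quaternary ring carbon. That quaternary carbon is shared by two five-membered rings: one holds a nitrogen bearing a methyl group, the other a carbon-carbon double bond with a phenyl ring and a hexyl chain. C4, in the tert-butyl radical, carries three methyl groups. The drawing shows an addition of a carbon radical at the unsubstituted end of a vinyl arene. Between the two sides the C7-C4 bond forms and C7-C9 falls to a single bond, and in the product C9 is the radical carbon.

What has to be known before a height can be quoted for this step? Which kind of energy is meant, and from which zero is it counted? Does one saddle point carry one number, or several?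

A number means something only under a stated convention: barriers count from the isolated molecules, in gas-phase electronic energy, save where noted. A neural network potential named OrbMol v2 supplied the energies and coordinates. Take the bare electronic energy to begin with: this step has a barrier of 3.5 kcal/mol in electronic energy above the separated molecules. The path began from a single initial conformer.

What becomes of that height once vibrations and the standard state enter the count? One term needs defining before that question can be answered. The treatment of low modes after Grimme gives each vibration an entropy between that of a harmonic oscillator and that of a free rotor, the softer the vibration the closer to the rotor, while zero-point energy and enthalpy stay harmonic. On that footing this step has a barrier of 18.4 kcal/mol in free energy (Grimme's treatment of low modes, 298 K, 1 atm) above the separated molecules. Free energy instead of electronic energy raises the barrier from the isolated molecules by 14.9 kcal/mol.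

Is the separated pair the right zero at all, given that two partners can also sit together in a minimum of their own? That minimum offers a second zero. The same saddle point then has a barrier of 7.2 kcal/mol in electronic energy above the two partners' complex. Beside it stands a barrier of 9.5 kcal/mol in free energy above the complex of both partners. The electronic barrier is 3.7 kcal/mol higher from the two partners' complex than from the isolated molecules.

What of the product side? The step has a reaction energy that comes to -25.4 kcal/mol in electronic energy from the first minimum to the last (from the complex, not from the isolated molecules). The potential aims to copy ωB97M-V in def2-TZVPD. A shift fitted to DFT on related steps raised the energy of the separated reactants by four tenths of a kcal/mol.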